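I write the step down: `FC(F)(F)[C:1]#[CH:6].c1ccc2c(c1)O[B:2]([Br:4])O2>>FC(F)(F)/[C:1](=[CH:6]/[Br:4])[B:2]1Oc2ccccc2O1`. Partner A is `[CH:6]#[C:1]C(F)(F)F`, which bears C1 and C6, and partner B is `[Br:4][B:2]1Oc2ccccc2O1`, which bears B2 and Br4. I begin with the frontier orbitals. Partner A has the HOMO of partner A at -8.9 eV at B3LYP-D3(BJ)/def2-SVP and the LUMO of partner A at -0.3 eV at B3LYP-D3(BJ)/def2-SVP. Partner B has the HOMO of partner B at -6.8 eV at B3LYP-D3(BJ)/def2-SVP and the LUMO of partner B at -0.8 eV at B3LYP-D3(BJ)/def2-SVP. Which filled orbital lies closer to which empty one? The gap from the HOMO of partner B to the LUMO of partner A at B3LYP-D3(BJ)/def2-SVP, 6.5 eV, is smaller than the gap from the HOMO of partner A to the LUMO of partner B at B3LYP-D3(BJ)/def2-SVP, 8.1 eV.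

Now the drawing. As drawn, from left to right, this step is a haloboration of an alkyne, boron and the halogen adding to one side over four centres. C1 carries the trifluoromethyl group and a triple bond to C6. C6 carries one hydrogen. In partner B, boron is bonded to two ring oxygens and to bromine. Two bonds must form: C1-B2 and C6-Br4. One must break: B2-Br4. In the product, C1 holds boron and the trifluoromethyl group, C6 holds bromine and hydrogen, and a double bond joins them. So bromine has to travel from boron to carbon. I have three questions. How far has each bond come at the saddle point? Does bromine leave boron as it reaches carbon? Which partner gives up charge?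

I take the geometry next. The saddle point has 1.75 Å for C1-B2 and 2.60 Å for C6-Br4 and 2.08 Å for B2-Br4 at the transition state. The product end gives me the yardstick for the new bonds: C1-B2 measuring 1.55 Å at the product end of the path and C6-Br4 measuring 1.88 Å. The breaking bond starts from B2-Br4 measuring 1.91 Å at the reactant end of the path.

Lengths alone leave progress open, so I turn to bond orders. By bond order is meant the Wiberg bond order in the IAO basis, by charge the IAO charge, at B3LYP-D3(BJ)/def2-SVP. C1-B2 stands at 59% of its change in bond order at the transition state. C6-Br4 stands at 28% of its change in bond order. B2-Br4 stands at 31% of its change in bond order. At the transition state, C6-Br4 is less advanced than C1-B2. Now the bromine question. Along the path C6-Br4 and B2-Br4 change together. Along the path the bonds change in one stage. Where does the saddle point lie between the two ends? On average the three forming and breaking bonds stand at 39% of their change in bond order at the transition state, and the transition state is early.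

Now the charge question. Partner A has given up 0.14 e of charge at the transition state, and partner B has taken up 0.14 e of charge at the transition state.

I am ready for energies. The level is ωB97M-V/def2-TZVP//B3LYP-D3(BJ)/def2-SVP in the gas phase, the energies are given in electronic energy and a barrier is counted from the separated molecules, unless something else is named. How high is the climb? The calculation gives a 30.7 kcal/mol barrier at ωB97M-V/def2-TZVP//B3LYP-D3(BJ)/def2-SVP in the gas phase, in electronic energy, above the separated molecules. What does bending each partner cost, and what comes back from their contact? The 16.6 kcal/mol of electronic energy to distort partner A, the 24.0 kcal/mol of electronic energy to distort partner B and the electronic interaction energy of -17.9 kcal/mol between them add up to the barrier of 22.7 kcal/mol in electronic energy above the separated molecules at B3LYP-D3(BJ)/def2-SVP in the gas phase. Where does the step end? I land at a reaction energy of -27.9 kcal/mol at ωB97M-V/def2-TZVP//B3LYP-D3(BJ)/def2-SVP in the gas phase, in electronic energy, between the separate, relaxed molecules of the two sides.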